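`[N-:1]=[N+:6]=[O:3].COc1cccc([C:8]#[C:7]C)c1`

Take the ring of five atoms in which the bonds change: N1, N6 and O3 from one partner, C7 and C8 from the other, in the step `[N-:1]=[N+:6]=[O:3].COc1cccc([C:8]#[C:7]C)c1>>COc1cccc(-[c:8]2[n:1][n:6][o:3][c:7]2C)c1`. The step drawn here, read from left to right, is a 1,3-dipolar cycloaddition of nitrous oxide to an alkyne.

Read the structures with me. What holds the three-atom partner together? A chain with N1 at one end, O3 at the other and N6 in the middle, with the formal positive charge on N6 and the formal negative charge on N1. And the alkyne? C7 carries the methyl group, and C8 carries the aromatic ring with its methoxy group. Which bonds must form? O3-C7 and N1-C8, and these two new bonds close the ring of the product.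

Now the question for today: how high is the barrier of this step? You will meet several correct answers for one and the same saddle point. Which kind of energy do you quote, and from where do you count?

Let us fix a convention: here the level is ωB97M-V/def2-TZVP//B3LYP-D3(BJ)/def2-SVP in the gas phase, energies are told in electronic energy and a barrier is measured from the separated molecules, save where something else is named. The calculation gives the step a barrier of 29.9 kcal/mol at ωB97M-V/def2-TZVP//B3LYP-D3(BJ)/def2-SVP in the gas phase, in electronic energy, above the separated molecules.

What comes next on the way from bare electronic energy? Zero-point energy, and there the step shows a barrier of 30.5 kcal/mol at ωB97M-V/def2-TZVP//B3LYP-D3(BJ)/def2-SVP in the gas phase, in electronic energy with zero-point energy, above the separated molecules. In enthalpy you read a barrier of 29.9 kcal/mol at ωB97M-V/def2-TZVP//B3LYP-D3(BJ)/def2-SVP in the gas phase, in enthalpy, above the separated molecules. Free energy is the next stop, with a barrier of 41.5 kcal/mol at ωB97M-V/def2-TZVP//B3LYP-D3(BJ)/def2-SVP in the gas phase, in free energy (harmonic, 1 atm), above the separated molecules. Treat the low modes after Grimme, and the saddle point stands at a barrier of 41.8 kcal/mol at ωB97M-V/def2-TZVP//B3LYP-D3(BJ)/def2-SVP in the gas phase, in free energy (low modes after Grimme, 1 atm), above the separated molecules.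

What is a standard state? The standard state of a free energy for dissolved molecules is the fixed reference concentration at which each species is taken to stand. On the molar standard state the harmonic treatment gives a barrier of 39.6 kcal/mol at ωB97M-V/def2-TZVP//B3LYP-D3(BJ)/def2-SVP in the gas phase, in free energy (harmonic, 1 M), above the separated molecules. With the low modes after Grimme, you have a barrier of 39.9 kcal/mol at ωB97M-V/def2-TZVP//B3LYP-D3(BJ)/def2-SVP in the gas phase, in free energy (low modes after Grimme, 1 M), above the separated molecules.

Up to here every count starts from the separated molecules. Is there another place to start? Yes, the complex that the two partners form at the reactant end of the path. Counted from that complex, the step has a barrier of 33.1 kcal/mol at ωB97M-V/def2-TZVP//B3LYP-D3(BJ)/def2-SVP in the gas phase, in electronic energy, above the complex of the two partners. The same start in free energy yields a barrier of 37.5 kcal/mol at ωB97M-V/def2-TZVP//B3LYP-D3(BJ)/def2-SVP in the gas phase, in free energy (harmonic, 1 M), above the complex of the two partners. Its counterpart with Grimme's low modes is a barrier of 35.4 kcal/mol at ωB97M-V/def2-TZVP//B3LYP-D3(BJ)/def2-SVP in the gas phase, in free energy (low modes after Grimme, 1 M), above the complex of the two partners.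

Where does the step lead?

The step has a -40.1 kcal/mol reaction energy at B3LYP-D3(BJ)/def2-SVP in the gas phase, in electronic energy, between the minima at the two ends of the path.

The step also has a -43.0 kcal/mol reaction energy at ωB97M-V/def2-TZVP//B3LYP-D3(BJ)/def2-SVP in the gas phase, in electronic energy, between the minima at the two ends of the path.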